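Look at this step with me, and keep your eye on the labels: `c1cccc([C@H]2C([C@:3]([NH2+:9]CCC)(OCC(F)(F)F)[O-:11])=CN(Cc3ccccc3)C=C2C(O)=O)c1.c1[c:6]([nH:10]ccc1)=[O:1]>>[C@:3]([NH:9]CCC)([OH:11])(OCC(F)(F)F)C1[C@H](c2ccccc2)C(=CN(C=1)Cc1ccccc1)C(=O)O.[c:6]1([OH:1])[n:10]cccc1`.

The forecaster's first thought was that separated charges on atoms bonded to the same carbon would be very costly in the gas phase. What can you read off the drawing for yourself? On the left, C3 carries O11, which bears a formal negative charge, and N9, which bears a formal positive charge and the proton H9. The same carbon holds a trifluoroethoxy group and a six-membered ring. The pyridone has H10 on N10 and O1 on C6. On the right, the former H10 is bonded to O11 and the former H9 is bonded to O1. So two bonds form, O11-H10 and H9-O1, and two break, N9-H9 and N10-H10. The drawing shows a proton relay via 2-pyridone which converts a zwitterionic tetrahedral adduct into the neutral one.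

What would someone make of this with no numbers in hand? The forecaster reasoned that the reactant would be a high-energy, shallow species. It argued that O11 should remain a far stronger base than the deprotonated pyridone nitrogen, a premise that is probably mistaken, since the ammonium and trifluoroethoxy groups on C3 make O11 much less basic than an ordinary alkoxide. The ammonium proton was thought to be quite acidic. The forecaster assumed that the heavy atoms would lie close together in the reactants. It expected them to need little reorganization. The barrier should then be mainly the cost of moving protons between well-placed atoms.

How would the two protons share the work? The forecaster expected H10 to go over to O11 sooner, and it reasoned that this would leave the pyridone with anionic character. That should make O1 a stronger base, and H9 should then move. The forecaster pictured H9 somewhat closer to N9 than to O1. It expected the N9-H9 bond to be clearly stretched beyond its normal length.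

Now to the calculation. Behind geometries and energies stands OrbMol v2, a neural network potential. The measure is gas-phase electronic energy, from the starting minimum; in that minimum the molecules form one complex.

What does the whole step come to? The calculation reports a reaction energy that comes to -2.7 kcal/mol between the minima at either end, the products lying together as one complex. And what is the barrier? The reactants face a 5.7 kcal/mol barrier. The blind forecast of 3.0 kcal/mol for the barrier proved 2.7 kcal/mol too low. A single arrangement and conformer of the partners was followed, and a lower one is not ruled out.

Now look at the saddle point itself, one proton at a time. H10 is the proton that leaves N10 and forms a bond to O11. The computed structures give an N10-H10 distance of 1.05 Å at the path's reactant end and N10-H10 at 1.35 Å in the transition state. For its new bond you read O11-H10 at 1.14 Å in the transition state and O11-H10 at 0.99 Å at the path's end.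

The bond orders are of Wiberg's kind, by GFN2-xTB. How far have the bonds changed at the saddle point? For H10 you get an N10-H10 bond order of 0.35 at the saddle and an O11-H10 bond order of 0.51. Beyond the protons, the same structure has a C3-O11 bond order of 1.11 and an O1-C6 bond order of 1.35.

Now take H9, the proton that leaves N9 and forms a bond to O1. It shows an N9-H9 bond order of 0.60 and an H9-O1 bond order of 0.27. And its distances? The optimised geometries have an N9-H9 length of 1.05 Å at the path's start and N9-H9 at 1.15 Å at the saddle. The forecast of 1.20 Å for N9-H9 ended up 0.05 Å too long. One distance remains, and here you find an H9-O1 separation of 0.99 Å at the product end and H9-O1 at 1.38 Å at the saddle point. The guess of 1.36 Å for H9-O1 was 0.02 Å too short. The potential was fitted to ωB97M-V in def2-TZVPD. To match DFT on like steps, the energy of the saddle point was lowered by three tenths of a kcal/mol. Electronic energies contain no zero-point energy, while a hydrogen moves in this step.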